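In `C[N:3]=[N+:1]=[N-:2].c1cncc(C[C:5]#[CH:4])c1>>C[n:3]1[n:1][n:2][cH:4][c:5]1Cc1cccnc1`, a methyl group sits on N3 of the azide, at one end of the nitrogen chain running through N1 to N2, and N2 at the other end carries no substituent. N1 bears the formal positive charge and N2 the formal negative charge. On the alkyne, C4 carries a hydrogen and C5 a methylene group, and that methylene group links C5 to a pyridine ring at the position meta to the ring nitrogen. The step drawn here, read from left to right, is a 1,3-dipolar cycloaddition of an azide to an alkyne. The left side holds two separate molecules, methyl azide and this pyridine-bearing terminal alkyne; the right side holds one molecule, a triazole with a pyridylmethyl substituent. N3-C5 and N2-C4 are the new bonds. They close a five-membered ring of N3, N1, N2, C4 and C5, and the product carries no formal charges. With that ring written in alternating single and double bonds, N3-N1 drops to a single bond and the triple bond C5-C4 appears as a double bond. No bond is gone outright. In the product, the methyl group on N3 and the methylene group on C5 stand on neighbouring ring atoms.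

The energies are electronic, in the gas phase; reaction energies are differences between the separate, relaxed molecules of the two sides; the two levels differ in how the energy is computed, not in the structures: the geometries are those of B3LYP-D3(BJ)/def2-SVP. This step's reaction energy reads -69.8 kcal/mol at B3LYP/def2-SVP and -76.7 kcal/mol at B3LYP-D3(BJ)/def2-SVP: a shift of -6.9 kcal/mol. In this class, with 427 steps counted, the median shift is -6.7 kcal/mol, with eight of ten between -8.2 kcal/mol and -5.3 kcal/mol; this step is among those counted and lies inside that span. With a further step of this class in hand, the class's rule gives that step's reaction energy at B3LYP-D3(BJ)/def2-SVP as the one at B3LYP/def2-SVP less 6.7 kcal/mol, with a margin of 1.5 kcal/mol, that span's farthest reach from its median; the margin is on the shift between the two levels alone, not on how accurate either level is. This step by the rule: -69.8 kcal/mol less 6.7 kcal/mol comes to -76.5 kcal/mol; at B3LYP-D3(BJ)/def2-SVP the calculation gives -76.7 kcal/mol, 0.2 kcal/mol away, inside the margin.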